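In `CC[C@@H:1]1[C:6](=O)[CH:9]=[C:3]1c1ccccc1>>CC/[CH:1]=[C:3](\c1ccccc1)[CH:9]=[C:6]=O`, one bond has to be broken, C6-C1, and no bond forms. The reactant `CC[C@@H:1]1[C:6](=O)[CH:9]=[C:3]1c1ccccc1` contains a four-membered ring. Its atoms are C1, C6, C9 and C3. C6 carries the carbonyl oxygen, C1 carries a hydrogen and the ethyl group, C3 carries the phenyl group, and C9 carries a hydrogen. With C6-C1 broken, the ring is open, and the chain runs from C1 through C3 and C9 to C6 and on to the oxygen. The drawn bonds around the ring change as well. C9-C3 drops to a single bond. C6-C9 rises to a double bond, and C3-C1 rises to a double bond.

The step drawn here, read from left to right, is an electrocyclic ring opening of a cyclobutenone to a vinylketene.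

How high is the barrier of this step? From which structure is it counted, and what becomes of the number when the level of theory changes? What becomes of it when a continuum medium surrounds the molecule? One and the same saddle point can carry several numbers, each correct once its kind of energy, its zero, its level and its medium are named. The convention comes first: unless something else is named, an energy here is an electronic energy at ωB97M-V/def2-TZVP on geometries from B3LYP-D3(BJ)/def2-SVP in the gas phase, and a barrier is counted from the reactant at its lowest located minimum. In the calculation, the step has a barrier of 28.8 kcal/mol at ωB97M-V/def2-TZVP//B3LYP-D3(BJ)/def2-SVP in the gas phase, in electronic energy, above the reactant at its lowest located minimum.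

The starting point is the first thing to vary. The minimum at the reactant end of the path offers a starting point of its own. Counted from it, the step shows a barrier of 28.4 kcal/mol at ωB97M-V/def2-TZVP//B3LYP-D3(BJ)/def2-SVP in the gas phase, in electronic energy, above the minimum at the reactant end of the path.

The level of theory is the next thing to vary. Level after level on the same structures (the saddle point and the minima on both sides, from B3LYP-D3(BJ)/def2-SVP), the barrier in electronic energy above the reactant at its lowest located minimum in the gas phase reads 25.9 kcal/mol at B3LYP-D3(BJ)/def2-SVP, 28.6 kcal/mol at PBE0-D3(BJ)/def2-SVP, 27.1 kcal/mol at PBE0-D3(BJ)/def2-TZVP and 28.8 kcal/mol at ωB97M-V/def2-TZVP. One shift belongs to the smaller basis set of the second functional. Set against B3LYP-D3(BJ)/def2-SVP, PBE0-D3(BJ)/def2-SVP//B3LYP-D3(BJ)/def2-SVP raises the barrier, counted from the reactant at its lowest located minimum, by 2.7 kcal/mol, both in electronic energy in the gas phase. The same functional with the other basis set gives a second shift. Set against B3LYP-D3(BJ)/def2-SVP, PBE0-D3(BJ)/def2-TZVP//B3LYP-D3(BJ)/def2-SVP raises the barrier, counted from the reactant at its lowest located minimum, by 1.2 kcal/mol, both in electronic energy in the gas phase.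

The last thing to vary is the medium around the molecule. Two continuum models of one solvent come first. At B3LYP-D3(BJ)/def2-SVP, in electronic energy, a conductor-like polarizable continuum model of toluene in place of the gas phase raises the barrier, counted from the reactant at its lowest located minimum, by 1.1 kcal/mol, and at B3LYP-D3(BJ)/def2-SVP, in electronic energy, the SMD (solvation model based on density) continuum model of toluene in place of the gas phase raises the barrier, counted from the reactant at its lowest located minimum, by 1.3 kcal/mol. The second solvent comes next, again in two models. At B3LYP-D3(BJ)/def2-SVP, in electronic energy, a conductor-like polarizable continuum model of acetonitrile in place of the gas phase raises the barrier, counted from the reactant at its lowest located minimum, by 2.1 kcal/mol, and at B3LYP-D3(BJ)/def2-SVP, in electronic energy, the SMD (solvation model based on density) continuum model of acetonitrile in place of the gas phase raises the barrier, counted from the reactant at its lowest located minimum, by 2.3 kcal/mol.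

What remains is the end of the path, the vinylketene `CC/[CH:1]=[C:3](/[CH:9]=[C:6]=O)c1ccccc1`, with C3-C1 and C6-C9 drawn double. The step has a reaction energy of 3.5 kcal/mol at B3LYP-D3(BJ)/def2-SVP in the gas phase, in electronic energy, between the minima at the two ends of the path. The same step shows a reaction energy of 3.7 kcal/mol at ωB97M-V/def2-TZVP//B3LYP-D3(BJ)/def2-SVP in the gas phase, in electronic energy, between the minima at the two ends of the path.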